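`FC(F)(F)c1ccc([S@H+:5][SiH2-:7])cc1>>FC(F)(F)c1ccc([S:5][SiH3:7])cc1`

`CC(C)(C)c1ccc([S@H+:5][SiH2-:7])cc1>>CC(C)(C)c1ccc([S:5][SiH3:7])cc1`

Each of the two reactions drawn here, read from left to right, is a shift of a hydrogen from sulfur to silicon in the Lewis adduct of a silylene with a single thiol molecule, the second half of the insertion into the S-H bond, computed in the gas phase.

What stays the same in the trifluoromethyl member and the tert-butyl member is the reacting unit: a benzene ring carrying a sulfur atom, S5, which is bonded to the ring, to a hydrogen, H5, and to a silicon atom, Si7. In the drawn reactant S5 bears a formal positive charge and Si7 a formal negative charge, and Si7 holds two hydrogens of its own besides its bond to S5. In both reactions the Si7-H5 bond forms and the S5-H5 bond breaks in the same step. The Si7-S5 bond is drawn as a single bond on both sides of the arrow, as is the bond from S5 to the ring. The two members differ in one group on the ring: a trifluoromethyl group in the trifluoromethyl member, a tert-butyl group in the tert-butyl member. That group stands on the ring carbon para to the carbon that bears S5, further off from the reacting atoms than a neighbouring position. Each product is neutral: S5 links the ring to Si7, and Si7 carries three hydrogens, the former H5 among them.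

A barrier means, for both members, the height above the reactant at its lowest located minimum; the barriers are given at B3LYP-D3(BJ)/def2-SVP, in the gas phase, all of them; a gap is called only where it is larger than 1.0 kcal/mol; one set of geometries, from B3LYP-D3(BJ)/def2-SVP, serves both kinds of energy, and the harmonic frequencies come from there too; a free energy here means 298.15 K and an ideal gas at 1 atm for every molecule. The trifluoromethyl member's barrier stands at 11.5 kcal/mol and the tert-butyl member's at 12.4 kcal/mol in electronic energy; with 0.9 kcal/mol between the two, the barriers are too close to call. In free energy, the trifluoromethyl member has a barrier of 9.1 kcal/mol and the tert-butyl member one of 10.2 kcal/mol; between the two lies a gap of 1.1 kcal/mol, the trifluoromethyl member being the lower. The barriers move by -2.4 kcal/mol for the trifluoromethyl member and by -2.2 kcal/mol for the tert-butyl member between electronic energy and free energy: the gap (the tert-butyl member's barrier less the trifluoromethyl member's) goes from +0.9 kcal/mol to +1.1 kcal/mol and so moves by 0.2 kcal/mol. Among 123 counted pairs that 117 reactions of the class form, a single barrier moves by a median of 2.3 kcal/mol, the gap of a pair by a median of 0.4 kcal/mol, signs left aside; eight of ten gaps stay within 0.9 kcal/mol; of the 50 pairs whose gap is called in electronic energy, the order in free energy is the same in 41, the reverse in none and too close to call in 9; this pair is among those counted. As for a further pair of this class, carry the gap over from electronic energy to free energy unchanged and allow 0.9 kcal/mol, which covers eight cases of ten; against a gap's 0.4 kcal/mol, a barrier's own median move is 2.3 kcal/mol: twice as much or more; the 0.9 kcal/mol comes from the spread of the gaps' moves and says nothing of the error of the harmonic treatment. For this pair the gap's move is 0.2 kcal/mol: within the 0.9 kcal/mol that covers eight cases of ten; the order of the two is too close to call in electronic energy and called in free energy, with the trifluoromethyl member the lower.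

How often such an estimate holds was counted on some computed cases of the class; for further cases it may hold less often.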